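`O=[N+]([O-])c1ccc2[nH]c([C:3]([NH:1][c:7]3cccc[c:5]3C[NH2:2])=[O:6])cc2c1`

We begin at the two ends of the bond on our board: C3 carries O6 and the indole ring, whose benzene ring bears a nitro group, and N1 carries H1 and a benzene ring entered at C7, with C5 beside it holding an aminomethyl arm that ends in N2. `O=[N+]([O-])c1ccc2[nH]c([C:3]([NH:1][c:7]3cccc[c:5]3C[NH2:2])=[O:6])cc2c1` We take C3-N1 as the moving part and let everything else ride along. The motion is a turn around the carbon-nitrogen bond in an N-aryl amide. In the form it leaves C7 stands on the side of O6, and in the form it reaches H1 does. The source of both geometries and energies is a neural network potential, OrbMol v2.

The forecaster had the drawing, the kind of step and a note on the starting form, and no number. The forecaster took C3-N1 as an amide bond with partial double-bond character and judged that the barrier came mainly from breaking the donation of the N1 lone pair into the carbonyl. The aryl ring on N1 competed for that lone pair and the electron-rich indole on C3 fed the carbonyl, though the nitro group tempered this, so the barrier was placed somewhat below that of a simple alkyl amide. The start looked like the ordinary trans form, helped by H1 donating to N2, while the end looked like a crowded cis form that paid the usual cost and lost that contact, with the indole hydrogen perhaps repaying part of it by reaching N2. At the saddle the forecaster pictured the axis stretched toward a single bond, with a pyramidal N1 partly compensating through contact between its lone pair and an amine hydrogen on N2.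

Now we turn to the calculation. Barriers count from the starting minimum, in gas-phase electronic energy. We read off a 16.7 kcal/mol barrier. A single initial conformer stands behind the barrier. The guess for the barrier, 16.0 kcal/mol, was 0.7 kcal/mol too low. The step ends 6.8 kcal/mol above its start. We also write down a return barrier of 9.9 kcal/mol. The guess of 5.0 kcal/mol for the end minus the start was 1.8 kcal/mol too low. OrbMol v2 was trained to match ωB97M-V in def2-TZVPD.

We sketch the geometry next. In the form it leaves C3-N1 is 1.35 Å, at the saddle point 1.43 Å, in the form it reaches 1.36 Å. For the axis at the transition state the guess, 1.43 Å, equals what was computed. In the form it leaves the torsion O6-C3-N1-H1 is about 180°, at the transition state 62°, in the form it reaches about 5°, and the torsion O6-C3-N1-C7 passes from about 0° through -61° at the saddle to about 170°. At the transition state C7 and H1 straddle the carbonyl plane and lean toward O6. The total of the bond angles around N1 is 360° in the form it leaves, about 335° in the transition state and 358° in the form it reaches. At the saddle point C3-O6 is 1.21 Å; it is 1.22 Å in the form it leaves and 1.22 Å in the form it reaches. Over on the aminomethyl arm, we track one contact. In the form it leaves the contact H1···N2 is 2.0 Å, at the saddle point 2.1 Å, in the form it reaches 3.6 Å. C7-N1 turns as well on the way: in the form it leaves the tilt about C7-N1, counted from flat, is about 25°, at the transition state about 75°, in the form it reaches about 85°. Just one of the two paths over the top was computed.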